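`CO[C:5](C)=[C:7]=O.COC(OC)[CH:4]=[O:3]>>COC(OC)[C@@H:4]1[C@@:5](C)(OC)[C:7](=O)[O:3]1`

`CO[C:5](C)=[C:7]=O.Fc1cc(F)cc([CH:4]=[O:3])c1>>CO[C@:5]1(C)[C:7](=O)[O:3][C@H:4]1c1cc(F)cc(F)c1`

Taken from left to right as drawn, the one reaction is a [2+2] cycloaddition of a ketene with a carbonyl compound to a beta-lactone and so is the other.

Single change: the group on C4. It is dimethoxymethyl in the dimethoxymethyl member and 3,5-difluorophenyl in the 3,5-difluorophenyl member. Left-hand side of the dimethoxymethyl member: the ketene, where C5 carries a methyl and a methoxy group and is doubly bonded to C7, and C7 is doubly bonded to its own oxygen; beside it the aldehyde, where C4 carries one hydrogen and the dimethoxymethyl group and is doubly bonded to O3. Left-hand side of the 3,5-difluorophenyl member: the same ketene, and the aldehyde with the 3,5-difluorophenyl group on C4. Right-hand side of each: one molecule, the beta-lactone.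

For both members, C5-C4 is a new bond and C7-O3 is a new bond. C5-C7 drops to a single bond, and C4-O3 drops to a single bond. No pair of atoms bonded on the left-hand side is parted on the right-hand side. The ring of the product has four atoms. It runs C4, C5, C7, O3 and back to C4.

The changed group sits directly on C4 on both sides of both reactions, so it is on an atom whose bonds change. In the dimethoxymethyl member, its attached carbon carries one hydrogen and two methoxy groups, with their oxygens two bonds from C4. In the 3,5-difluorophenyl member, a ring carbon is bonded to C4, and the two fluorines stand further off, four bonds from C4.

A reaction energy is, for both members, the difference between the separate, relaxed molecules of the two sides, left-hand side subtracted from right-hand side; what is compared throughout is the electronic reaction energy at B3LYP-D3(BJ)/def2-SVP; structures are not part of the comparison: reactants and products are the gas-phase ones in both media; two reaction energies within 1.0 kcal/mol of each other are too close to call; otherwise the more negative one is named as the lower.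

The dimethoxymethyl member has a reaction energy of -46.0 kcal/mol in the gas phase, the 3,5-difluorophenyl member one of -39.8 kcal/mol, so that the dimethoxymethyl member lies 6.2 kcal/mol lower.

In a conductor-like polarizable continuum model of toluene the dimethoxymethyl member shows a reaction energy of -45.3 kcal/mol, the 3,5-difluorophenyl member one of -39.6 kcal/mol, so that the dimethoxymethyl member lies 5.7 kcal/mol lower.

The difference, the 3,5-difluorophenyl member's reaction energy less the dimethoxymethyl member's, is what a formal exchange would cost or give: the 3,5-difluorophenyl member's reaction forwards together with the dimethoxymethyl member's backwards.

From the gas phase to the conductor-like model of toluene, +0.7 kcal/mol is the shift of the dimethoxymethyl member's reaction energy and +0.2 kcal/mol that of the 3,5-difluorophenyl member's; that takes the difference from +6.2 kcal/mol to +5.7 kcal/mol: a change of 0.5 kcal/mol.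

For this class the count runs over 461 pairs, which draw on 357 reactions: a pair's difference changes by a median of 0.2 kcal/mol, against 0.2 kcal/mol for a reaction energy alone, both as sizes; in eight pairs out of ten the change is 0.4 kcal/mol or less; for the 393 pairs that can be ranked in the gas phase, the ranking in the conductor-like model of toluene is the same in 387, reversed in none and too close to call in 6; this pair is part of that count.

Given a further pair from this class, estimate the difference in the conductor-like model of toluene by the one in the gas phase; eight times out of ten the two lie within 0.4 kcal/mol; the ranking is kept in 387 of 393 ranked pairs; for a single reaction energy the median shift, 0.2 kcal/mol, is not above the 0.2 kcal/mol by which a difference changes; the counts compare one setting with the other and give no verdict on the continuum model.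

Carried over unchanged, this pair's difference would be off by 0.5 kcal/mol, outside the 0.4 kcal/mol allowed; the ranking is the same both times: the dimethoxymethyl member lies lower in the gas phase and in the conductor-like model of toluene.

How often such an estimate holds was counted on some computed cases of the class; for further cases it may hold less often.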